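The bonds to be made and broken in `CS[C:6](=[S:7])[O:5][CH2:9][CH2:4]c1ccncc1>>CS[C:6]([SH:7])=[O:5].c1cc([CH:4]=[CH2:9])ccn1`: which are they? As drawn, from left to right, this step is a Chugaev elimination. One bond forms, H4-S7, and two break, H4-C4 and C9-O5.

Now look at what carries those atoms. You start from one molecule, `CS[C:6](=[S:7])[O:5][CH2:9][CH2:4]c1ccncc1`. Its central carbon, C6, bears three groups: a methylthio group, the thione sulfur S7 on a double bond, and the oxygen O5 on a single bond. From O5 a two-carbon chain runs outward. C9 is the methylene carbon joined to O5, and C4 is the methylene carbon joined to C9. C4 carries the migrating hydrogen H4, and it also carries a pyridine ring, attached at the ring carbon para to the nitrogen.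

Which atoms take part? There are six: H4, C4, C9, O5, C6 and S7. At the saddle point these reacting atoms form a ring of six atoms, with H4 lying between C4 and S7. What happens to the bonds that stay? Three of them change order: C4-C9 rises to a double bond, O5-C6 rises to a double bond, and C6-S7 drops to a single bond.

What do you have on the right, then? You have two molecules. In `CS[C:6](=[O:5])[SH:7]`, C6 now bears a carbonyl oxygen, O5, and S7 now bears the former H4 as a thiol group, with the methylthio group still on C6. In `[CH2:9]=[CH:4]c1ccncc1`, C4 and C9 are the two carbons of a new alkene, and the pyridine ring remains on C4.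

Geometries from B3LYP-D3(BJ)/def2-SVP; on them electronic energies in the gas phase, barriers from the reactant at its lowest located minimum. This step's barrier is 37.5 kcal/mol at B3LYP-D3(BJ)/def2-SVP and 36.4 kcal/mol at B3LYP-D3(BJ)/def2-TZVP: it moves by -1.1 kcal/mol. Of its class 73 steps are computed alike: for them that move has a median of -1.6 kcal/mol, and eight of ten lie between -2.3 kcal/mol and -0.9 kcal/mol: this step lies inside that span. In eight of ten or more of these steps the class's median, added to the barrier at B3LYP-D3(BJ)/def2-SVP, gave the barrier at B3LYP-D3(BJ)/def2-TZVP to within 0.7 kcal/mol: on a next step of the class computed alike allow for that much. This step's own sum, 35.9 kcal/mol, misses its barrier at B3LYP-D3(BJ)/def2-TZVP by 0.5 kcal/mol: within the allowance; taken as it is, the barrier at B3LYP-D3(BJ)/def2-SVP misses that at B3LYP-D3(BJ)/def2-TZVP by 1.1 kcal/mol; this step is one of the 73 steps counted.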